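`COc1cccc([S@@H+:7][Si-:6](C)C)c1`

Si6-H7 has to be made and S7-H7 has to be broken, and both bonds are read from this drawing: `COc1cccc([S@@H+:7][Si-:6](C)C)c1>>COc1cccc([S:7][SiH:6](C)C)c1`. The step drawn here, read from left to right, is a shift of a hydrogen from sulfur to silicon in the Lewis adduct of a silylene with a single thiol molecule, the second half of the insertion into the S-H bond, computed in the gas phase.

The left side is one molecule, a benzene ring with a methoxy group and, meta to that group, the sulfur S7. S7 is drawn with a formal positive charge, and the hydrogen H7 stands on it. The drawing also puts a stereo mark on S7, which makes that sulfur a drawn stereocentre. Its neighbour Si6 has a formal negative charge and three bonds, and no hydrogen stands on it yet. The two formal charges cancel, which leaves the adduct neutral overall, with opposite charges on directly bonded atoms.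

The right side is also one molecule, with the same atoms and no formal charge on any of them. H7 is the atom that changes partner, and no second molecule takes part in the drawn step. In the product, H7 stands on silicon in the new Si6-H7 bond, and Si6 has four bonds. S7-H7 is lost, S7 has a formal charge of zero, and the stereo mark on sulfur is gone.

Both reaction energies are differences between the reactant and the product, each at its lowest located minimum, product side less reactant side; the class is one in which one molecule becomes another; the geometries, the harmonic frequencies and the energies all come from one level, B3LYP-D3(BJ)/def2-SVP in the gas phase. This step has an electronic reaction energy of -55.8 kcal/mol; with zero-point energy it stands at -54.7 kcal/mol: a correction of +1.1 kcal/mol. The correction is a change in zero-point energy, the energy that every vibration keeps even at absolute zero: as many molecules leave as entered, and what changes is how stiff the vibrations are. Over 17,607 computed steps of every class in which one molecule becomes another (up to 26 non-hydrogen atoms), the corrections have 0.0 kcal/mol as their median, and four in five of them lie from -0.9 kcal/mol to +1.9 kcal/mol; where no class is known, the rule by the count of molecules adds nothing to the electronic reaction energy; keep a margin of 1.9 kcal/mol. For the 141 steps counted in this class alone the correction has a median of +0.8 kcal/mol and spans +0.7 kcal/mol to +1.0 kcal/mol in four cases of five; this step's own correction lies over that range. For a further step of the class: add 0.8 kcal/mol to its electronic reaction energy to obtain the one with zero-point energy; margin 0.2 kcal/mol (how far that range reaches from its median: at least four in five of the counted steps stay within that margin); the two margins come from how far the corrections scatter; the error of the level itself is in neither. Worked on this step, the rule by the count of molecules keeps -55.8 kcal/mol; the calculation has -54.7 kcal/mol; the two lie 1.1 kcal/mol apart, inside the count's margin of 1.9 kcal/mol. The class's rule yields -55.8 kcal/mol plus 0.8 kcal/mol, that is -55.0 kcal/mol, and leaves 0.3 kcal/mol to the computed -54.7 kcal/mol: outside the class's margin of 0.2 kcal/mol; of the two the class's rule lands nearer.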